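The structures of `C[N+:2](=[CH2:5])[CH-:1]/[CH:3]=[C:10](/c1ccc([N+](=O)[O-])cc1)[CH3:6]>>C[N:2]([CH3:5])/[CH:1]=[CH:3]\[C:10](c1ccc([N+](=O)[O-])cc1)=[CH2:6]` show C6 as a methyl carbon on C10, and C10 also carries a para-nitrophenyl group. C10 is double-bonded to C3, and C3 is joined to C1, the formally negative carbon attached to the formally positive N2. N2 bears a methyl group and is double-bonded to the methylene carbon C5. C6 and C5 are linked through C10, C3, C1 and N2, so H6 travels between the two ends of this chain. The step drawn here, read from left to right, is a [1,6] shift of hydrogen from a methyl group, cis to the dipole on the far carbon of the vinyl group, to the methylene end of a vinyl azomethine ylide, giving an N-methyl-1-aminodiene.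

H6-C5 forms and H6-C6 breaks. In the drawing, C6-C10 and C3-C1 each rise to a double bond, while C10-C3 and N2-C5 each drop to a single bond. How far from each carbon does H6 stand at the transition state? How far has each bond come there, and where between reactant and product does that point lie? How high is the barrier, and where does the step end?

The saddle point has a single imaginary frequency of 981i cm-1 and lengths of 1.49 Å for H6-C5 and 1.29 Å for H6-C6 at the transition state. The two ends of the path supply the reference, with H6-C6 at 1.12 Å at the reactant end of the path and H6-C5 at 1.11 Å at the product end of the path. Bond orders are Wiberg bond orders in the IAO basis and charges are IAO charges. In the hydrogen transfer itself, the calculation finds an H6-C5 bond order of 0.37 at the transition state and an H6-C6 bond order of 0.56. In the carbon chain, the optimised structure has a C6-C10 bond order of 1.26 and a C10-C3 bond order of 1.36. Progress along the path can now be stated for each bond. H6-C5 has made 35% of its change in bond order, and H6-C6 has made 37% of its change in bond order. At the transition state, H6-C6 and H6-C5 are about equally far along. For the pair, on average the two forming and breaking bonds stand at 36% of their change in bond order at the transition state. This is an early transition state. Along the path the bonds change in one stage.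

The remaining questions concern the energy profile. Unless the sentence names something else, read every energy as enthalpy at B3LYP-D3(BJ)/def2-SVP in the gas phase and every barrier as measured from the minimum at the reactant end of the path. The climb to the saddle point comes out as a 1.2 kcal/mol barrier above the minimum at the reactant end of the path, in enthalpy at B3LYP-D3(BJ)/def2-SVP in the gas phase. The step closes with a reaction energy that comes to -18.2 kcal/mol between the minima at the two ends of the path, in enthalpy at B3LYP-D3(BJ)/def2-SVP in the gas phase.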